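`C[C:5]([CH:8]=[CH2:4])=[CH2:9].C[N:1]=[O:3]>>C[C:5]1=[CH:8][CH2:4][N:1](C)[O:3][CH2:9]1`

`CC(=O)[C:5]([CH:8]=[CH2:4])=[CH2:9].C[N:1]=[O:3]>>CC(=O)[C:5]1=[CH:8][CH2:4][N:1](C)[O:3][CH2:9]1`

One class holds both reactions shown: taken from left to right as drawn, either one is a hetero-Diels-Alder reaction of a diene with a heterodienophile.

Swap one group and you have the other reaction: C5 carries a methyl group in the methyl member and an acetyl group, attached through its carbonyl carbon, in the acetyl member. Each left-hand side holds two molecules: a diene whose carbon chain runs C4, C8, C5, C9, and nitrosomethane, with nitrogen N1 double-bonded to oxygen O3. Each right-hand side holds one molecule, with a six-membered ring made up of C5, C8, C4, N1, O3 and C9.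

The bond changes are the same in both members. On the right-hand side, C4-N1 is a new bond and C9-O3 is a new bond. C4-C8 drops to a single bond, C5-C9 drops to a single bond and N1-O3 drops to a single bond, while C8-C5 rises to a double bond. No pair of atoms bonded on the left-hand side comes apart.

The changed group sits directly on C5 on both sides, and C5 is itself an atom whose bonds change. That puts the group next to C9, which takes the new bond to O3. C4 and N1 are further off.

The level B3LYP-D3(BJ)/def2-SVP and the gas phase are common to the four reaction energies; the structures of reactants and products were optimised once, at B3LYP-D3(BJ)/def2-SVP, and their harmonic frequencies come from that level too; one definition serves both members: right-hand side less left-hand side, taken between the separate, relaxed molecules of the two sides; lower means more negative or less positive, and a lower member is named only where the two differ by more than 1.0 kcal/mol; the conditions behind a free energy are an ideal gas at 1 atm for each molecule, and 298.15 K; two molecules end as one in both reactions: translation and rotation are given up for vibration, a loss of entropy that the free energy counts and the electronic energy does not.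

In electronic energy, -37.2 kcal/mol is computed as the reaction energy of the methyl member, -41.6 kcal/mol as that of the acetyl member: the acetyl member is lower in reaction energy by 4.4 kcal/mol.

The methyl member has a reaction energy of -18.5 kcal/mol in free energy, the acetyl member one of -22.6 kcal/mol; the two differ by 4.1 kcal/mol, with the acetyl member the lower.

The difference, the acetyl member's reaction energy less the methyl member's, is itself a reaction energy: that of a formal exchange, the acetyl member's reaction run forwards and the methyl member's run backwards.

The shifts from electronic energy to free energy are +18.7 kcal/mol (the methyl member) and +19.0 kcal/mol (the acetyl member); that takes the difference from -4.4 kcal/mol to -4.1 kcal/mol: a change of 0.3 kcal/mol.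

The count for this class covers 479 pairs built from 470 reactions: a pair's difference changes by a median of 0.3 kcal/mol, against 18.9 kcal/mol for a reaction energy alone, both as sizes; in eight pairs out of ten the change is 0.7 kcal/mol or less; for the 337 pairs that can be ranked in electronic energy, the ranking in free energy is the same in 317, reversed in none and too close to call in 20; this pair was itself counted.

If the pair is a new one of this class, carry the difference in electronic energy over unchanged; eight times out of ten the difference in free energy lies within 0.7 kcal/mol of that; in 317 of the 337 ranked pairs the lower member stays the same; single reaction energies are shifted at least twice as much, 18.9 kcal/mol against 0.3 kcal/mol in the median; the accuracy of the harmonic treatment is not what these counts test.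

Held against that rule, this pair's difference changes by 0.3 kcal/mol, within the rule's 0.7 kcal/mol; in electronic energy as in free energy, the lower reaction energy belongs to the acetyl member.

How often such an estimate holds was counted on some computed cases of the class; for further cases it may hold less often.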